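`CS[CH:6]=[C:5]=O.FC(F)(F)c1cccc([CH:7]=[O:8])c1`

Bonds to make and change: C6-C7 forms and C5-O8 forms, while C6-C5 drops to a single bond and C7-O8 drops to a single bond.

Now the partners, so I can place those atoms again later. The ketene `CS[CH:6]=[C:5]=O` brings C5 and C6. C5 is the central carbon of the cumulated chain: it carries the terminal oxygen and no hydrogen. C6 is the other end of that chain, with one hydrogen and a sulfur on it, and the sulfur carries a methyl group. So the methylthio group sits directly on a reacting carbon.

The aldehyde `FC(F)(F)c1cccc([CH:7]=[O:8])c1` brings C7 and O8. C7 is the formyl carbon, with one hydrogen and a benzene ring attached. O8 is its oxygen and has no other neighbour. The benzene ring has one further substituent, a trifluoromethyl group, meta to the ring carbon that holds C7.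

The product is `CS[C@H:6]1[C:5](=O)[O:8][C@@H:7]1c1cccc(C(F)(F)F)c1`, a lactone with a four-membered ring. Going round that ring: C5, C6, C7, O8, then back to C5.

Where everything ends up: C5 is the lactone carbonyl carbon, and the oxygen it carried in the ketene stays on it as the carbonyl oxygen, outside the ring. O8 is the ring oxygen, bonded to C5 and C7. C6 still has its hydrogen and the methylthio group, and its ring neighbours are C5 and C7. C7 still has its hydrogen and the benzene ring, and its ring neighbours are C6 and O8. The trifluoromethyl group stays meta on the benzene ring, outside the lactone ring. So the methylthio group and the aryl group end up on adjacent ring carbons, and both of these carbons are drawn as defined stereocentres.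

As drawn, this reaction is a [2+2] cycloaddition of a ketene with a carbonyl compound to a beta-lactone; a card of that class is counted over 40 such reactions that we have computed ourselves, each with a path that joins its two ends; all of them pair a monosubstituted ketene with an aromatic aldehyde. Energies are electronic energies at ωB97M-V/def2-TZVP//B3LYP-D3(BJ)/def2-SVP in the gas phase; a barrier counts from the separated molecules. The card's barriers have a median of 19.0 kcal/mol; eight of ten lie between 12.4 kcal/mol and 24.0 kcal/mol. How far such an estimate carries, the members show: left out in turn and given the median of the others, they are missed by 3.7 kcal/mol on the mean; for 30% of them the estimate lies within two kcal/mol. The card's estimate for this reaction, made without it, comes to 19.0 kcal/mol. The calculation gives a barrier of 20.5 kcal/mol. Among the card's barriers this one lies inside the span that holds eight of ten. At 1.5 kcal/mol too low, the estimate's miss is smaller than the card's mean error of 3.7 kcal/mol. At the saddle point, for C6-C7 the card's middle eight tenths run from 2.45 Å to 2.60 Å, the card's estimate is 2.54 Å, the calculated length 2.68 Å; for C5-O8 the card's middle eight tenths run from 1.62 Å to 1.78 Å, the card's estimate is 1.70 Å, the calculated length 1.70 Å. The saddle point is early, judged by how far the bond changes have come.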